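Problem as set: take the step `C[CH:9](C)[NH:6][CH:5]=O>>C[C-:9](C)[NH2+:6][CH:5]=O`, in which H9 goes from the isopropyl carbon C9 to the neighbouring nitrogen N6. How high is the barrier above the reactant, and what is the reaction energy? The energies at B97-D3/def2-mSVP are enthalpies in the gas phase, each side as the set optimised it: the energies and the saddle point come from the data set of Grambow, Pattanaik and Green, which checked that the motion of the imaginary mode fits the bonds that change and reports no path followed down from the saddle point. Ours, at B3LYP-D3(BJ)/def2-SVP on the set's geometries, are the bond orders (Wiberg, IAO basis), the IAO charges and any energy named at that level.

Solution. Read the structures before anything else. In the reactant `C[CH:9](C)[NH:6][CH:5]=O` C9 carries two methyl groups, H9 and N6, and N6 carries its own hydrogen and the formyl carbon C5. In the product `C[C-:9](C)[NH2+:6][CH:5]=O` C9 is drawn with a negative formal charge and N6 with a positive one. C9-H9 breaks and N6-H9 forms. C9 and N6 are direct neighbours, so the reacting atoms C9, H9 and N6 close a ring of three atoms at the transition state.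

How high should this sit? The forecaster reasoned that a three-membered ring around a migrating hydrogen would be costly. It reasoned that the product should lie very high, since the methyl groups would not stabilise a carbanion. The forecaster thought that protonating N6 would switch off the conjugation of its lone pair with the formyl group. It also expected no support for separated charges without a medium. The barrier of the back reaction was expected to add only a small further amount. For the geometry the forecaster pictured H9 bridging both atoms, with the old bond expected to be stretched considerably and the new one expected to be somewhat beyond a normal nitrogen-hydrogen length.

Now the numbers. For the climb the calculation finds a barrier above the reactant that comes to 94.2 kcal/mol. On that height: the blind forecast of 87.0 kcal/mol for the barrier was 7.2 kcal/mol too low. Between the two minima there is a reaction energy of 87.3 kcal/mol. The way back has a reverse barrier above the product that comes to 6.9 kcal/mol.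

Where is H9 at the saddle point? The optimised structure has 1.06 Å for N6-H9 and 1.73 Å for C9-H9 at the transition state. The forecast of 1.15 Å for N6-H9 was 0.09 Å too long, which counts as a hit. For the breaking bond, the forecast of 1.45 Å for C9-H9 was 0.28 Å too short. On position: this is a late transition state, and the two forming and breaking bonds have made 85% of their change in bond order on average at the transition state.

In short: a barrier of 94.2 kcal/mol above the reactant at B97-D3/def2-mSVP; a reaction energy of 87.3 kcal/mol at B97-D3/def2-mSVP.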